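`CC[N+:3](=[CH2:1])[O-:6].FC(F)[C:8]#[CH:5]>>CC[N:3]1[CH2:1][C:8](C(F)F)=[CH:5][O:6]1`

`CC[N+:3](=[CH2:1])[O-:6].Clc1cccc([C:8]#[CH:5])c1>>CC[N:3]1[CH2:1][C:8](c2cccc(Cl)c2)=[CH:5][O:6]1`

Read from left to right, both reactions drawn here are of one class: each is a 1,3-dipolar cycloaddition of a nitrone to an alkyne.

Single change between the two drawings: the group on C8 of the alkyne, difluoromethyl in the difluoromethyl member, 3-chlorophenyl in the 3-chlorophenyl member. The difluoromethyl group is one carbon carrying two fluorines and a hydrogen; the 3-chlorophenyl group is a benzene ring bonded to C8, with chlorine meta to that attachment point. The nitrone is the same molecule in both: N3 has an ethyl group, a formal positive charge, a double bond to the methylene carbon C1 and a single bond to O6, which has the formal negative charge. Each alkyne is terminal, with C5 holding the hydrogen and C8 the varied group across the triple bond. Two bonds form in both members: C1-C8, methylene end of the nitrone to the substituted alkyne carbon, and O6-C5, oxygen to the terminal carbon. Nothing is drawn as breaking outright, but C1-N3 drops to a single bond and C8-C5 drops to a double bond. Note for later: the varied group sits directly on C8, an atom that gains a bond. Each product is a neutral five-membered ring, running O6, N3, C1, C8, C5, with the ethyl group on N3, the varied group on C8, and a double bond between C8 and C5.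

Each structure is the one optimised at B3LYP-D3(BJ)/def2-SVP, whatever the level of its energy; the numbers compared are electronic energies in the gas phase; gaps of 1.0 kcal/mol or less are left uncalled; both members' barriers are counted from the separated molecules. The difluoromethyl member's barrier stands at 10.3 kcal/mol and the 3-chlorophenyl member's at 16.5 kcal/mol at B3LYP/def2-SVP; the difluoromethyl member's is the lower by 6.2 kcal/mol. For the difluoromethyl member the barrier at B3LYP-D3(BJ)/def2-SVP is 3.5 kcal/mol, for the 3-chlorophenyl member it is 8.8 kcal/mol, a gap of 5.3 kcal/mol with the difluoromethyl member as the lower. The difluoromethyl member's barrier moves by -6.8 kcal/mol from B3LYP/def2-SVP to B3LYP-D3(BJ)/def2-SVP, the 3-chlorophenyl member's by -7.7 kcal/mol; the gap between the two, counted as the 3-chlorophenyl member's barrier less the difluoromethyl member's, changes from +6.2 kcal/mol to +5.3 kcal/mol, by 0.9 kcal/mol. Across 266 counted pairs of 274 reactions in this class, the sizes of the moves have these medians: 7.4 kcal/mol for a barrier, 0.6 kcal/mol for a gap; for eight of ten gaps the move is 1.1 kcal/mol or less; counted over the 181 pairs whose gap is called at B3LYP/def2-SVP: the same order at B3LYP-D3(BJ)/def2-SVP in 157, the other order in 2, too close to call in 22; the count takes in this pair too. With a further pair of the class in view, the gap at B3LYP-D3(BJ)/def2-SVP is estimated as the gap at B3LYP/def2-SVP, plus or minus 1.1 kcal/mol in eight cases of ten; a single barrier is another matter: its median move, 7.4 kcal/mol, is at least twice the gap's, 0.6 kcal/mol; none of these numbers says how accurate either level is. For this pair the gap's move is 0.9 kcal/mol: within the 1.1 kcal/mol that covers eight cases of ten; the pair's order holds: the difluoromethyl member has the lower barrier at B3LYP/def2-SVP and at B3LYP-D3(BJ)/def2-SVP.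

How often such an estimate holds was counted on some computed cases of the class; for further cases it may hold less often.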